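What does it cost to join the two ends of a three-atom chain to the two atoms of a carbonyl group in one elementary step? The step in question is `C[N-:3][N+:6]#[C:9]c1ccc(Cl)cc1.c1csc([CH:8]=[O:1])c1>>C[N:3]1[N:6]=[C:9](c2ccc(Cl)cc2)[O:1][C@@H:8]1c1cccs1`. The step drawn here, read from left to right, is a 1,3-dipolar cycloaddition of a nitrile imine to a carbonyl group. Partner A is `C[N-:3][N+:6]#[C:9]c1ccc(Cl)cc1`, which bears N3, N6 and C9, and partner B is `[O:1]=[CH:8]c1cccs1`, which bears O1 and C8.

In partner A, N3 carries a methyl group and a formal negative charge, N6 carries a formal positive charge, and C9 carries the chlorophenyl ring. In partner B, C8 carries a hydrogen and the thiophene ring, and it is doubly bonded to O1. Two bonds must form, C9-O1 and N3-C8, and they join N3, N6, C9, O1 and C8 into a five-membered ring. O1-C8 drops to a single bond. C9-N6, drawn triple in partner A, is drawn double in the product. How long are the two new bonds at the saddle point, and how far has each come? Where between the two ends of the path does that point lie? Which partner gives electrons, and what does it cost to bend each partner into shape?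

The optimised saddle point has C9-O1 at 2.11 Å and N3-C8 at 2.15 Å at the transition state. Set beside these stand C9-O1 at 1.37 Å at the product end of the path and N3-C8 at 1.46 Å. On the question of progress, the bond orders are of Wiberg's kind, in the IAO basis and the charges are IAO charges, at B3LYP-D3(BJ)/def2-SVP. C9-O1 has made 23% of its change in bond order at the transition state, and N3-C8 has made 32% of its change in bond order. The bonds of the two partners appear there with C9-N6 with a bond order of 2.09 and O1-C8 with a bond order of 1.54. Across both forming bonds, the two forming bonds have made 27% of their change in bond order on average. This is an early transition state, and the path runs in one stage.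

Now the flow of electrons. Partner A has given up 0.19 e of charge at the transition state, and partner B has taken up 0.19 e of charge at the transition state. On the orbital side, the gap from the HOMO of partner A to the LUMO of partner B at B3LYP-D3(BJ)/def2-SVP, 3.9 eV, is smaller than the gap from the HOMO of partner B to the LUMO of partner A at B3LYP-D3(BJ)/def2-SVP, 5.4 eV.

Energies come next, and energies are given in free energy (low modes after Grimme, 1 M) at ωB97M-V/def2-TZVP//B3LYP-D3(BJ)/def2-SVP in the gas phase and a barrier is counted from the complex of the two partners, unless something else is named. For the bending of each partner, the electronic distortion energy of partner B at B3LYP-D3(BJ)/def2-SVP in the gas phase, 5.9 kcal/mol, is smaller than that of partner A, 16.1 kcal/mol. Against this cost stands an electronic interaction energy of -21.5 kcal/mol between the two distorted partners at the transition state at B3LYP-D3(BJ)/def2-SVP in the gas phase. The price asked for at the outset comes out as an 11.7 kcal/mol barrier at ωB97M-V/def2-TZVP//B3LYP-D3(BJ)/def2-SVP in the gas phase, in free energy (low modes after Grimme, 1 M), above the complex of the two partners. Where does the step end? The calculation gives a reaction energy of -46.0 kcal/mol at ωB97M-V/def2-TZVP//B3LYP-D3(BJ)/def2-SVP in the gas phase, in free energy (low modes after Grimme, 1 M), between the minima at the two ends of the path.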